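`COC(OC)[C:9](=[C:1]=[O:8])[C:4](C)=[O:3].[CH:10]#[CH:7]>>COC(OC)[c:9]1[c:1](=[O:8])[cH:7][cH:10][o:3][c:4]1C`

`CCC[C:9](=[C:1]=[O:8])[C:4](C)=[O:3].[CH:10]#[CH:7]>>CCC[c:9]1[c:1](=[O:8])[cH:7][cH:10][o:3][c:4]1C`

As drawn, from left to right, either reaction is a [4+2] cycloaddition of an alpha-oxoketene with an alkyne to a 4H-pyran-4-one.

The single change between the two structures is the group on C9: the dimethoxymethyl member carries a dimethoxymethyl group there, a carbon bearing one hydrogen and two methoxy groups, and the propyl member carries an unbranched chain of three carbons. All else is common to both reactions. In each alpha-oxoketene, C9, C1 and O8 form the ketene unit, with double bonds C9-C1 and C1-O8. C9 also bears an acetyl group, whose carbonyl carbon C4 holds a methyl group and a double bond to O3. The partner is ethyne, with a triple bond between C10 and C7. Two bonds form: O3-C10 and C1-C7. No bond breaks outright as drawn. C4-C9 rises to a double bond, O3-C4 drops to a single bond, C9-C1 drops to a single bond, and C10-C7 goes from a triple to a double bond. The varied group stands on C9, next to C1, the atom that gains the new bond to C7. Each product contains a six-membered ring. That ring runs through C9, C1, C7, C10, O3 and C4, with O8 as the ketone oxygen on C1, the methyl group on C4 and the varied group on C9.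

The barriers are told at B3LYP-D3(BJ)/def2-SVP, in the gas phase, all of them; the geometries come from B3LYP-D3(BJ)/def2-SVP for both kinds of energy, the harmonic frequencies from the same level; the zero of both barriers is the separated molecules; a gap is called only where it is larger than 1.0 kcal/mol; 298.15 K and 1 atm, ideal gas, are the conditions of the free energies; at the saddle point the two molecules move as one: of two molecules' translation and rotation only one molecule's is left, and the free energy counts that loss where the electronic energy does not.

In electronic energy one finds a barrier of 17.5 kcal/mol for the dimethoxymethyl member and of 18.2 kcal/mol for the propyl member; with 0.7 kcal/mol between the two, the barriers are too close to call.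

In free energy, the dimethoxymethyl member has a barrier of 29.2 kcal/mol and the propyl member one of 30.9 kcal/mol: the dimethoxymethyl member has the lower one, by 1.7 kcal/mol.

The dimethoxymethyl member's barrier moves by +11.7 kcal/mol from electronic energy to free energy, the propyl member's by +12.7 kcal/mol: the gap (the propyl member's barrier less the dimethoxymethyl member's) goes from +0.7 kcal/mol to +1.7 kcal/mol and so moves by 1.0 kcal/mol.

Taking the counted pairs of the class together, 299 pairs of 216 reactions, the same change of the kind of energy moves a barrier by 12.7 kcal/mol in the median and a pair's gap by 0.5 kcal/mol, sizes without sign; eight of ten gaps move by 0.8 kcal/mol or less; among the 196 pairs with a called gap in electronic energy the order is the same in free energy for 170, the other way round for none and too close to call for 26; this pair is among those counted.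

Should a further pair of this class come up, the gap in electronic energy stands for the gap in free energy, give or take 0.8 kcal/mol in eight cases of ten; a single barrier is another matter: its median move, 12.7 kcal/mol, is at least twice the gap's, 0.5 kcal/mol; what is counted is how the change of the kind of energy carries through a pair, not the error of the harmonic treatment.

With 1.0 kcal/mol, the move of this pair's gap lies beyond the 0.8 kcal/mol that eight of ten keep; too close to call in electronic energy, the pair's order is called in free energy: the dimethoxymethyl member has the lower barrier.

How often such an estimate holds was counted on some computed cases of the class; for further cases it may hold less often.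

The electronic barriers are better taken from ωB97M-V/def2-TZVP, which on the same geometries gives 24.9 kcal/mol for the dimethoxymethyl member and 25.0 kcal/mol for the propyl member.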